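`[H]/[N:5]=[CH:3]/C.C[C:4](=[NH:8])[CH3:7]`

Three bonds change hands as drawn. H7-N5 forms, N8-C3 forms, and C7-H7 breaks. The two molecules that meet are `[H]/[N:5]=[CH:3]/C` and `C[C:4](=[NH:8])[CH3:7]`, and what leaves the step is `C[C:4]([NH:8][CH:3](C)[NH2:5])=[CH2:7]`.

What becomes of the bonds between these points? In the drawn structures C7-C4 rises to a double bond, C4-N8 drops to a single bond, and C3-N5 drops to a single bond. H7 starts on the methyl carbon C7 of one molecule and ends on N5 of the other, while N8 attaches itself to C3.

Which shape does the saddle point take? The reacting atoms there are H7, N5, C3, N8, C4 and C7, and at the saddle point they form a ring of six atoms. The geometry of this saddle point, like those of the minima on both sides, was optimised at B3LYP-D3(BJ)/def2-SVP in the gas phase; every other level named below is a single point on those geometries.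

How high is the barrier, and how does the number move when the level changes? A convention comes ahead of any energy: barriers are counted from the separated molecules; unless something else is named they are given in electronic energy, in the gas phase, at B3LYP-D3(BJ)/def2-SVP.

What happens when the dispersion correction is left off while the basis set is kept? The calculation finds that going from B3LYP-D3(BJ)/def2-SVP to B3LYP/def2-SVP//B3LYP-D3(BJ)/def2-SVP, in electronic energy in the gas phase, raises the barrier, counted from the separated molecules, by 6.8 kcal/mol.

What does the next level do? Here the calculation finds that going from B3LYP-D3(BJ)/def2-SVP to M06-2X/def2-TZVP//B3LYP-D3(BJ)/def2-SVP, in electronic energy in the gas phase, raises the barrier, counted from the separated molecules, by 7.2 kcal/mol.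

And the remaining level? According to the calculation, going from B3LYP-D3(BJ)/def2-SVP to ωB97M-V/def2-TZVP//B3LYP-D3(BJ)/def2-SVP, in electronic energy in the gas phase, raises the barrier, counted from the separated molecules, by 8.8 kcal/mol.

With the shifts told, where do the barriers themselves stand, taken in the same order of levels? The calculation gives a barrier in electronic energy above the separated molecules at B3LYP-D3(BJ)/def2-SVP in the gas phase that comes to 26.5 kcal/mol as the starting value.

For the second level the calculation gives a barrier in electronic energy above the separated molecules at B3LYP/def2-SVP//B3LYP-D3(BJ)/def2-SVP in the gas phase that comes to 33.3 kcal/mol.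

For the third it gives a barrier in electronic energy above the separated molecules at M06-2X/def2-TZVP//B3LYP-D3(BJ)/def2-SVP in the gas phase that comes to 33.8 kcal/mol.

For the fourth the calculation gives a barrier in electronic energy above the separated molecules at ωB97M-V/def2-TZVP//B3LYP-D3(BJ)/def2-SVP in the gas phase that comes to 35.3 kcal/mol.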